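Bonds to make and break, read off `COC(=O)[c:3]1[cH:1][cH:9]oc(=O)[cH:5]1.C[C:7]#[CH:4]>>COC(=O)[C:3]1=[CH:1][C@@H:9]2OC(=O)[C@H:5]1[CH:4]=[C:7]2C`: C5-C4 and C9-C7 are the two that form, and none breaks.

As drawn, from left to right, this step is a Diels-Alder reaction of a 2-pyrone with an alkyne.

The pyrone `COC(=O)[c:3]1[cH:1][cH:9]oc(=O)[cH:5]1` is a six-membered ring of the ring oxygen, the lactone carbonyl carbon, C5, C3, C1 and C9. Its four carbons C5, C3, C1 and C9 make up the diene, with C5-C3 and C1-C9 as the double bonds in a Kekulé drawing, and C3 carries the methyl ester. C5 is attached to the lactone carbonyl carbon, and C9 to the ring oxygen. The alkyne `[CH:4]#[C:7]C` is propyne: C7 carries the methyl group, and C4 carries the one hydrogen. As drawn, the hydrogen-bearing end C4 pairs with C5, and the methyl-bearing end C7 pairs with C9. In the product, C5-C3 and C1-C9 drop to single bonds, C3-C1 rises to a double bond, and C4-C7 goes from triple to double. C5 and C9 become the two bridgeheads, each a stereocentre with one hydrogen. Three two-atom bridges link them: C3 with C1, C4 with C7, and the lactone oxygen with the carbonyl carbon.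

A solvent model enters by single points alone, on the geometries optimised in the gas phase; a barrier is counted from the separated molecules; every barrier here is an electronic energy at B3LYP-D3(BJ)/def2-SVP. In the gas phase this step's barrier is 18.5 kcal/mol; in a conductor-like polarizable continuum model of toluene it is 18.7 kcal/mol, a shift of +0.2 kcal/mol with the change of medium. With 389 steps of this class counted, the shifts centre on a median of +0.7 kcal/mol, with eight of ten inside +0.3 kcal/mol to +1.2 kcal/mol; this step, itself counted, lies below that span. Turning to a further step of this class, the barrier in the conductor-like model of toluene is estimated as the one in the gas phase plus 0.7 kcal/mol; that estimate has a margin of 0.5 kcal/mol, the span's greatest distance from the median; the margin is on the shift alone, not on how true the continuum model is; more than half of the median shift is margin here (0.5 kcal/mol of 0.7 kcal/mol): the direction carries to a further step, the size much less so. Carried out on this step, the rule gives 18.5 kcal/mol plus 0.7 kcal/mol, that is 19.2 kcal/mol, while the conductor-like model of toluene gives 18.7 kcal/mol, and that leaves 0.5 kcal/mol, inside the margin; had nothing been added, only 0.2 kcal/mol would lie between the two: this step is served better without the rule; a step past the span's end nearer the median may still be inside the margin, which goes by the longer side.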